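Where between reactants and product does the transition state of the step below lie, and how high does it stand?

The step, as drawn, is `Fc1c(F)c(F)c([N:1]=[N+:4]=[N-:7])c(F)c1F.O=C1OC[CH:3]=[CH:8]1>>O=C1OC[C@@H:3]2[N:7]=[N:4][N:1](c3c(F)c(F)c(F)c(F)c3F)[C@H:8]12`. As drawn, from left to right, this step is a 1,3-dipolar cycloaddition of an azide to an alkene. Partner A is `[N-:7]=[N+:4]=[N:1]c1c(F)c(F)c(F)c(F)c1F`, which bears N1, N4 and N7, and partner B is `O=C1[CH:8]=[CH:3]CO1`, which bears C3 and C8.

Start with the drawing. In partner A, the three nitrogen atoms form a chain with N4 in the middle. N1 carries the ring with five fluorine atoms, and N7 stands at the open end of the chain. Partner B is drawn as a ring of five atoms that holds an ester group. C3 and C8 are the two ring carbons joined by the double bond, and each carries one hydrogen atom. C8 is bonded to the carbonyl carbon of the ester group, and C3 to the ring methylene group.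

Now compare the two sides of the arrow. N1 goes to C8, the carbon next to the carbonyl carbon, and N7 goes to C3, the carbon next to the methylene group. Two bonds form, N1-C8 and N7-C3, and no bond breaks as drawn. C8-C3 drops to a single bond, and so does N1-N4. In the product, C3, N7, N4, N1 and C8 make up a new ring of five atoms.

This leaves three questions. How long are the forming bonds at the transition state? How far has each come? Which partner gives electrons?

The optimised transition state has lengths of 2.12 Å for N1-C8 and 2.05 Å for N7-C3 at the transition state. The product end has an N1-C8 distance of 1.47 Å at the product end of the path and an N7-C3 distance of 1.49 Å. For the progress of each bond, the charges are IAO charges and the bond orders are of Wiberg's kind, in the IAO basis, at B3LYP-D3(BJ)/def2-SVP. The calculation finds an N1-C8 bond order of 0.32 at the transition state and an N7-C3 bond order of 0.42. N1-C8 stands at 34% of its change in bond order, and N7-C3 stands at 43% of its change in bond order. The two forming bonds have made 38% of their change in bond order on average, and the step has a synchronicity of 0.88 at the transition state.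

Among the bonds already drawn in the reactants, the transition state has an N1-N4 bond order of 1.37 at the transition state and a C8-C3 bond order of 1.44. N7-N4, drawn double on both sides of the arrow, has an N7-N4 bond order of 2.08. This is an early transition state, and the path runs in one stage.

As for the electrons, the computed structure shows a net charge of -0.02 e on partner A at the transition state and a net charge of 0.02 e on partner B at the transition state.

How high is this point? Unless the sentence names something else, read every energy as electronic energy at ωB97M-V/def2-TZVP on geometries from B3LYP-D3(BJ)/def2-SVP in the gas phase and every barrier as measured from the separated molecules. The step has a barrier that comes to 16.9 kcal/mol above the separated molecules, in electronic energy at ωB97M-V/def2-TZVP//B3LYP-D3(BJ)/def2-SVP in the gas phase.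

What does it cost to bend each partner into shape? The 23.6 kcal/mol of electronic energy to distort partner A, the 8.6 kcal/mol of electronic energy to distort partner B and the electronic interaction energy of -21.9 kcal/mol between them add up to the barrier of 10.3 kcal/mol in electronic energy above the separated molecules at B3LYP-D3(BJ)/def2-SVP in the gas phase.

Where does the step end? It ends with a -26.4 kcal/mol reaction energy between the separate, relaxed molecules of the two sides, in electronic energy at ωB97M-V/def2-TZVP//B3LYP-D3(BJ)/def2-SVP in the gas phase.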